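The bonds to be made and broken stand in `C/[C:7]([CH3:5])=[CH:6]/[CH:1]=[N:2]/C1CCC1>>C[C:7](=[CH2:5])/[CH:6]=[CH:1]\[NH:2]C1CCC1`: H5-N2 forms and H5-C5 breaks, with hydrogen H5 passing from carbon C5 to nitrogen N2. The starting molecule is an imine with a carbon-carbon double bond next to it. Nitrogen N2 is double-bonded to C1 and carries a cyclobutyl group, which lies trans to C6 across the C1-N2 double bond. C1 bears one hydrogen and is joined by a single bond to C6. C6 bears one hydrogen and is double-bonded to C7, which gives a conjugated run of atoms from N2 through C1 and C6 to C7. C7 carries two methyl groups. One of them is C5, cis to C1 across the C7-C6 double bond. In the product, N2 bears the former H5 beside the cyclobutyl group. C5 is a methylene end: C5-C7 rises to a double bond. C6-C1 rises to a double bond as well, with C7 and N2 cis across it. C7-C6 and C1-N2 each drop to a single bond.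

The numbers of 38 reactions of our own computing, each, as drawn, a [1,5] sigmatropic shift of hydrogen from a methyl group, cis to the imine carbon and facing the lone pair of nitrogen, to the nitrogen of a 1-azadiene, giving a dienamine, stand together on a card (a summary in numbers, counted over reactions of one class) of this reaction's class; they all start from an aldimine of 3-methylbut-2-enal with a carbon group on nitrogen or an N-methyl aldimine of a 2-substituted 3-methylbut-2-enal. Measured from the minimum at the reactant end of the path, every barrier here is an electronic energy at ωB97M-V/def2-TZVP//B3LYP-D3(BJ)/def2-SVP in the gas phase. From 28.1 kcal/mol to 29.5 kcal/mol run the middle eight tenths of the card's barriers; the median of all is 28.9 kcal/mol. On its own members, one left out at a time, the card's estimate errs by 0.5 kcal/mol on the mean and stays within two kcal/mol for 100% of them. Left out in its turn, this reaction is given 28.9 kcal/mol. This reaction's own calculation finds a barrier of 29.4 kcal/mol. Of the card's barriers eight in ten fill a range, and this one lies at its upper edge, within 0.1 kcal/mol of that end. The estimate missed by 0.5 kcal/mol, too low; that is about as large as the card's mean error of 0.5 kcal/mol. At the saddle point, H5-N2: between 1.31 Å and 1.33 Å in eight of ten of the card's reactions, 1.32 Å by the card's estimate, 1.31 Å in the calculation; H5-C5: between 1.39 Å and 1.41 Å in eight of ten of the card's reactions, 1.40 Å by the card's estimate, 1.41 Å in the calculation.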